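The bonds that have to be made and broken are read from the labels of the reaction as drawn, `C[C:4]#[N+:9][N-:8]c1ccc([N+](=O)[O-])cc1.FC(F)(F)[N:1]=[CH2:7]>>C[C:4]1=[N:9][N:8](c2ccc([N+](=O)[O-])cc2)[CH2:7][N:1]1C(F)(F)F`. The step drawn here, read from left to right, is a 1,3-dipolar cycloaddition of a nitrile imine to an imine. Two bonds form: C4-N1 and N8-C7. No bond breaks as drawn. C4-N9 is a triple bond in the nitrile imine and a double bond in the product, and N1-C7 drops to a single bond. The nitrile imine is an open chain of three reacting atoms, C4, N9 and N8. C4 carries a methyl group. N9 bears a formal positive charge and has no substituent. N8 bears a formal negative charge and carries a phenyl ring with a nitro group para to N8. The imine has C7 as a methylene end, joined by its double bond to N1, and N1 carries a trifluoromethyl group. The product side holds a single molecule, with a new five-membered ring of three nitrogen atoms and two carbon atoms. In that ring, C4 is bonded to N9 and N1, N9 is bonded to N8, and C7 links N8 to N1. N1 now has three single bonds, to C4, to C7 and to the carbon of the trifluoromethyl group. The formal charges on N9 and N8 are absent from the product as drawn. The comparison is of electronic energies in the gas phase; the two levels differ in how the energy is computed, not in the structures: the geometries are those of B3LYP-D3(BJ)/def2-SVP; by reaction energy is meant the difference between the separate, relaxed molecules of the two sides. This step's reaction energy is -63.5 kcal/mol at B3LYP-D3(BJ)/def2-SVP and -64.9 kcal/mol at ωB97M-V/def2-TZVP, a shift of -1.4 kcal/mol. In this class, with 56 steps counted, the median shift is -3.3 kcal/mol, with eight of ten between -4.9 kcal/mol and -1.7 kcal/mol; this step is not among those counted; it lies over that span. For a further step in this class, the estimate of the reaction energy at ωB97M-V/def2-TZVP is the value at B3LYP-D3(BJ)/def2-SVP less 3.3 kcal/mol, give or take 1.6 kcal/mol, that span's farthest reach from its median; such a margin covers the move from one level to the other and says nothing of the error left at the second. This step by the rule: -63.5 kcal/mol less 3.3 kcal/mol comes to -66.8 kcal/mol; the calculation at ωB97M-V/def2-TZVP has -64.9 kcal/mol, a gap of 1.9 kcal/mol, outside the margin; without the median shift the two values lie 1.4 kcal/mol apart: on this step the rule widens the gap.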